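Exam question: which bonds change along the reaction `C[C:4](=[O:3])[C:10](C1OCCO1)=[C:5]=[O:6].C[CH:7]=[O:1]>>C[C:4]1=[C:10](C2OCCO2)[C:5](=[O:6])[O:1][C@@H:7](C)[O:3]1`, and how high does the energy climb on the way?

In `C[C:4](=[O:3])[C:10](C1OCCO1)=[C:5]=[O:6]`, C10 carries the dioxolane ring and is bonded to both C4 and C5. C4 bears O3 and a methyl group. C5 is the ketene carbon and bears O6. In `C[CH:7]=[O:1]`, C7 bears a methyl group and a hydrogen atom, and O1 is its carbonyl oxygen. Two bonds form as drawn: O3-C7 and C5-O1. C4-C10 rises to a double bond, and O3-C4, C10-C5 and C7-O1 each drop to a single bond. The product `CC1=C(C2OCCO2)C(=O)O[C@@H](C)O1` holds a six-membered ring.

As drawn, from left to right, this step is a [4+2] cycloaddition of an alpha-oxoketene with a carbonyl compound to a 1,3-dioxin-4-one.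

From the structures one would expect the ketene carbon C5 to be a strongly electrophilic and open site. One would expect O1 to act as a lone-pair donor aimed at it. The forecaster reasoned that C5-O1 should develop first and carry most of the charge transfer. The forecaster reasoned that C7 should become more electrophilic only as O1 gives density to C5, so that O3-C7 should come second. The forecaster expected a single stage with no discrete zwitterionic intermediate. The forecaster thought that the acetal on C10 might raise the barrier a little. The forecaster reasoned that so reactive a cumulene should still make this an intrinsically easy reaction with a small aldehyde. The forecaster judged that the transition state should be central.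

For the calculation, what follows is electronic energy at B3LYP-D3(BJ)/def2-SVP in the gas phase wherever nothing else is named, with each barrier counted from the complex of the two partners. The bond orders are of Wiberg's kind, in the IAO basis.

The atoms to watch in the calculation are O3, C7, C5 and O1: at 26% of the stretch of the path in which the bonds change the electronic energy at B3LYP-D3(BJ)/def2-SVP in the gas phase is 11.8 kcal/mol above the complex of the two partners, with O3-C7 at 2.25 Å (bond order 0.12), C5-O1 at 2.19 Å (0.15).

Where does the transition state lie? The transition state comes at 38% of the stretch of the path in which the bonds change. The blind forecast that the transition state would be central does not hold: the two forming bonds have made 22% of their change in bond order at the transition state, on average: by that measure (under 40% early, over 60% late) it is early; where it lies on the way, in per cent of the stretch, is another measure.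

How high is the barrier? The calculation gives a barrier in electronic energy above the complex of the two partners at ωB97M-V/def2-TZVP//B3LYP-D3(BJ)/def2-SVP in the gas phase that comes to 14.8 kcal/mol. Next to that stands a barrier in electronic energy above the complex of the two partners at B3LYP-D3(BJ)/def2-SVP in the gas phase that comes to 12.3 kcal/mol. The blind forecast of 14.0 kcal/mol for the barrier in electronic energy above the complex of the two partners at B3LYP-D3(BJ)/def2-SVP in the gas phase was 1.7 kcal/mol too high, which counts as a hit.

On the sequence of C5-O1 and O3-C7, the blind forecast that C5-O1 would change before O3-C7 along the path stays open: the calculation does not settle it. The forecast that the path would run in one stage holds: the path has a single stage.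

Again the atoms to watch are O3, C7, C5 and O1: at 99% of the stretch of the path in which the bonds change the electronic energy at B3LYP-D3(BJ)/def2-SVP in the gas phase is 13.5 kcal/mol below the complex of the two partners, with O3-C7 at 1.45 Å (bond order 0.88), C5-O1 at 1.40 Å (0.94). At 99% of that stretch the path is not yet at its end: the energy there lies 7.1 kcal/mol above the minimum at the product end of the path. The step has a reaction energy in electronic energy between the minima at the two ends of the path at B3LYP-D3(BJ)/def2-SVP in the gas phase that comes to -20.6 kcal/mol.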